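In `C=[N:8][CH:1]=C` the reacting atoms N8 and C1 are neighbours, joined by a single bond. N8 bears a methylene end through a double bond and carries no hydrogen. C1 bears one hydrogen and another methylene end, also through a double bond, and is the inner carbon of a vinyl group on N8. In `N/[N:7]=[CH:3]/N` the reacting atoms C3 and N7 are joined by a double bond. C3 bears one hydrogen and an amino group, and N7 bears an amino group and no hydrogen. Each end of that double bond thus carries a nitrogen substituent. The step as drawn is `C=[N:8][CH:1]=C.N/[N:7]=[CH:3]/N>>C=[N:8][CH:3](N)[N:7](N)[CH:1]=C`. Steps of two public data sets, computed anew, with the same pattern of forming, breaking and order-changing bonds between the same elements make up its class.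

Four atoms react, N8 and C1 in one molecule, C3 and N7 in the other. The single bond C1-N8 breaks. The new bond C3-N8 forms, and the new bond N7-C1 forms. C3-N7 drops to a single bond. At the saddle point the reacting atoms C1, N8, C3 and N7 form a ring of four atoms. The two molecules become one, with no atom lost and no hydrogen moved. In the product, `C=[N:8][CH:3](N)[N:7](N)[CH:1]=C`, C3 bears N8, N7, an amino group and one hydrogen, and N7 bears C3, its amino group and the vinyl group. N8 stands between C3 and its methylene end.

The geometries come from B3LYP-D3(BJ)/def2-SVP; the barriers, electronic energies in the gas phase, count from the separated molecules. 52.6 kcal/mol at M06-2X/def2-TZVP, 52.2 kcal/mol at ωB97M-V/def2-TZVP: this step's barrier moves by -0.4 kcal/mol between the two. Of its class 106 steps are computed alike: for them that move has a median of -0.8 kcal/mol, and eight of ten lie between -1.7 kcal/mol and 0.0 kcal/mol: this step lies inside that span. The barrier at M06-2X/def2-TZVP with the class's median added came within 0.9 kcal/mol of the barrier at ωB97M-V/def2-TZVP in eight of ten or more of these steps: allow for as much on a next step of the class. For this step too the sum came within the allowance: 51.8 kcal/mol, 0.4 kcal/mol from its barrier at ωB97M-V/def2-TZVP; with nothing added the two barriers lie 0.4 kcal/mol apart; this step is itself among the 106 steps counted.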